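`C[Si](C)(C)[C@H:5]1[C:8](=O)[CH:2]=[C:3]1c1ccco1>>C[Si](C)(C)/[CH:5]=[C:3](/c1ccco1)[CH:2]=[C:8]=O` and `COC[C:3]1=[CH:2][C:8](=O)[C@H:5]1[Si](C)(C)C>>COC/[C:3]([CH:2]=[C:8]=O)=[CH:5]/[Si](C)(C)C`.

The two reactions shown share their class: either one, taken from left to right as drawn, is an electrocyclic ring opening of a cyclobutenone to a vinylketene.

Both members share one core on the left-hand side: a four-membered ring that holds a ketone carbonyl and a ring double bond, with a trimethylsilyl group on its saturated ring carbon. In the labels of the drawing, C8 carries the carbonyl oxygen, C2 bears a hydrogen and is double-bonded to C3, and C5 holds the trimethylsilyl group and a hydrogen and is bonded to C3 and C8. On the right-hand side of both members stands an open-chain vinylketene: C5, C3, C2 and C8 form one unbranched chain, with the oxygen on C8 at its end. The C8-C5 bond breaks, so the ring is gone. C3-C5 rises to a double bond, C8-C2 rises to a double bond, and C2-C3 drops to a single bond. The one group changed from one member to the other is the substituent on C3: a 2-furyl group in the 2-furyl member, a methoxymethyl group in the methoxymethyl member. On both sides it sits directly on C3, an atom whose bonds change, and next to C2 and C5.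

The level B3LYP-D3(BJ)/def2-SVP and electronic energy are common to the four reaction energies; right-hand side less left-hand side, taken between the reactant and the product, each at its lowest located minimum: that is either member's reaction energy; reactants and products keep their gas-phase structures, and the solvent model is applied to these in a single-point calculation; two reaction energies within 1.0 kcal/mol of each other are too close to call; otherwise the more negative one is named as the lower.

For the reaction energy in the gas phase the calculation returns 1.2 kcal/mol for the 2-furyl member and -3.9 kcal/mol for the methoxymethyl member; the methoxymethyl member's reaction energy is the lower of the two, by 5.1 kcal/mol.

The reaction energies in a conductor-like polarizable continuum model of toluene are 2.4 kcal/mol (the 2-furyl member) and -3.0 kcal/mol (the methoxymethyl member); the difference comes to 5.4 kcal/mol, and the lower value belongs to the methoxymethyl member.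

On paper, the methoxymethyl member's reaction forwards and the 2-furyl member's backwards add up to an exchange, whose energy is the methoxymethyl member's reaction energy less the 2-furyl member's.

On going from the gas phase to the conductor-like model of toluene the reaction energy of the 2-furyl member shifts by +1.2 kcal/mol, the one of the methoxymethyl member by +0.9 kcal/mol; the difference between the two changes by 0.3 kcal/mol, from -5.1 kcal/mol to -5.4 kcal/mol.

The count for this class covers 275 pairs built from 256 reactions: the median sizes are 1.0 kcal/mol for the shift of a reaction energy and 0.3 kcal/mol for the change of a difference; in eight pairs out of ten the change stays at 0.5 kcal/mol or less; ranking is possible in the gas phase for 198 pairs: in the conductor-like model of toluene the ranking comes out the same in 188, opposite in none, too close to call in 10; that count includes this pair.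

In the case of one more pair from this class, no correction is applied: the difference in the gas phase is taken over in the conductor-like model of toluene, and eight times out of ten that misses by 0.5 kcal/mol or less; of the 198 ranked pairs the ranking survives in 188; single reaction energies are shifted at least twice as much, 1.0 kcal/mol against 0.3 kcal/mol in the median; the counts compare one setting with the other and give no verdict on the continuum model.

Held against that rule, this pair's difference changes by 0.3 kcal/mol, within the rule's 0.5 kcal/mol; and the methoxymethyl member keeps the lower reaction energy from the gas phase to the conductor-like model of toluene.

How often such an estimate holds was counted on some computed cases of the class; for further cases it may hold less often.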